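I start with the ring of reacting atoms: at the saddle point of `CO[C:1]1=[CH:3][CH:5]=[CH:9]C1.FC[CH:6]=[O:4]>>CO[C@:1]12C[C@H:9]([CH:5]=[CH:3]1)[C@H:6](CF)[O:4]2` it has six members, C1, C3, C5, C9, C6 and O4.

As drawn, from left to right, this step is a hetero-Diels-Alder reaction of a diene with a heterodienophile.

Now I read the structures. The diene sits in a ring of five carbons, and C1 carries the methoxy group. A methylene carbon links C1 to C9. In the other molecule, C6 carries the fluoromethyl group and O4 is doubly bonded to C6.

Two bonds form. C9-C6 forms. C1-O4 forms. C6-O4 drops to a single bond. C3-C1 drops to a single bond. C9-C5 drops to a single bond. C5-C3 rises to a double bond. In the product, the methylene carbon bridges C1 and C9. The transition state is endo.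

Next I fix where the structures come from. The saddle point and the minima on both sides were optimised at B3LYP-D3(BJ)/def2-SVP in the gas phase. Every other level I use is a single point on those structures.

My questions are plain. How high is the barrier? What is the reaction energy? Which numbers does each level give, and how far are they from those of the geometry's own level?

What follows is electronic energy at B3LYP-D3(BJ)/def2-SVP in the gas phase, with each barrier counted from the separated molecules, wherever nothing else is named.

I begin at the geometry's own level. The calculation finds a 6.1 kcal/mol barrier in electronic energy above the separated molecules at B3LYP-D3(BJ)/def2-SVP in the gas phase. Between the two sides I get a reaction energy of -14.5 kcal/mol in electronic energy between the separate, relaxed molecules of the two sides at B3LYP-D3(BJ)/def2-SVP in the gas phase. I keep these two numbers as my starting point for each shift.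

Now I take B3LYP/6-31G(d). The same structures come out with a 12.6 kcal/mol barrier in electronic energy above the separated molecules at B3LYP/6-31G(d)//B3LYP-D3(BJ)/def2-SVP in the gas phase. For the two sides, I note a reaction energy of -8.4 kcal/mol in electronic energy between the separate, relaxed molecules of the two sides at B3LYP/6-31G(d)//B3LYP-D3(BJ)/def2-SVP in the gas phase. In electronic energy in the gas phase, the change from B3LYP-D3(BJ)/def2-SVP to B3LYP/6-31G(d)//B3LYP-D3(BJ)/def2-SVP raises the barrier, counted from the separated molecules, by 6.5 kcal/mol.

The next two levels share a functional and differ in basis set. I take them one after the other.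

I go to M06-2X/6-311+G(d,p). This single point yields a 9.4 kcal/mol barrier in electronic energy above the separated molecules at M06-2X/6-311+G(d,p)//B3LYP-D3(BJ)/def2-SVP in the gas phase. The two sides stand at a reaction energy of -17.2 kcal/mol in electronic energy between the separate, relaxed molecules of the two sides at M06-2X/6-311+G(d,p)//B3LYP-D3(BJ)/def2-SVP in the gas phase. In electronic energy in the gas phase, the change from B3LYP-D3(BJ)/def2-SVP to M06-2X/6-311+G(d,p)//B3LYP-D3(BJ)/def2-SVP raises the barrier, counted from the separated molecules, by 3.3 kcal/mol.

Then comes M06-2X/def2-TZVP. Here I read a 10.9 kcal/mol barrier in electronic energy above the separated molecules at M06-2X/def2-TZVP//B3LYP-D3(BJ)/def2-SVP in the gas phase. The two sides come to a reaction energy of -15.8 kcal/mol in electronic energy between the separate, relaxed molecules of the two sides at M06-2X/def2-TZVP//B3LYP-D3(BJ)/def2-SVP in the gas phase. In electronic energy in the gas phase, the change from B3LYP-D3(BJ)/def2-SVP to M06-2X/def2-TZVP//B3LYP-D3(BJ)/def2-SVP raises the barrier, counted from the separated molecules, by 4.8 kcal/mol.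

One level remains, ωB97X-D/def2-TZVP. On the same saddle point I find a 12.4 kcal/mol barrier in electronic energy above the separated molecules at ωB97X-D/def2-TZVP//B3LYP-D3(BJ)/def2-SVP in the gas phase. For the two sides, I write down a reaction energy of -13.2 kcal/mol in electronic energy between the separate, relaxed molecules of the two sides at ωB97X-D/def2-TZVP//B3LYP-D3(BJ)/def2-SVP in the gas phase. In electronic energy in the gas phase, the change from B3LYP-D3(BJ)/def2-SVP to ωB97X-D/def2-TZVP//B3LYP-D3(BJ)/def2-SVP raises the barrier, counted from the separated molecules, by 6.3 kcal/mol.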